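Start with what you can read off the drawing, `[O:5]=[CH2:4].C[C:7](C)([NH2:2])[CH3:1]>>[OH:5][CH2:4][CH3:1].C[C:7](C)=[NH:2]`: C7 carries three methyl groups and the amino nitrogen N2, and in the other molecule C4 bears two hydrogens and a double bond to O5. In this step, as in every member of its class, a carbon-carbon bond forms, a hydrogen-oxygen bond forms, a carbon-carbon bond breaks, a hydrogen-nitrogen bond breaks, a carbon-nitrogen single bond becomes a double bond and a carbon-oxygen double bond becomes a single bond; the members are steps that start from two molecules, all from a public data set and recomputed here. Membership goes by the changing bonds and by which of them share an atom, not by what else the molecules bear; the largest member has 10 non-hydrogen atoms. What are your two molecules? The one with the carbonyl group is formaldehyde, and the one with the amino group is tert-butylamine. What sits next to N2? C7 does, and it bears no hydrogen of its own. Which of its three methyl groups takes part? The one labelled C1: C1-C7 breaks and C4-C1 forms, and that methyl group passes from C7 to the carbonyl carbon. Which hydrogen moves? H2, one of the two on N2: N2-H2 breaks and O5-H2 forms. C7-N2 rises to a double bond, and C4-O5 drops to a single bond. At the saddle point the reacting atoms form a ring of six atoms: C1, C4, O5, H2, N2 and C7. What is new at the end? You have ethanol and acetone imine: a hydroxyl group at O5, a methyl group on C4, and an imine nitrogen N2 that bears one hydrogen. Gas phase, electronic energies, barriers from the separated molecules; the geometries come from B3LYP-D3(BJ)/def2-SVP. +1.2 kcal/mol: by so much this step's barrier moves from M06-2X/def2-TZVP, 61.6 kcal/mol, to ωB97M-V/def2-TZVP, 62.8 kcal/mol. For that change the class's median is +1.6 kcal/mol over 98 steps computed alike; eight of ten lie between +0.6 kcal/mol and +2.7 kcal/mol; this step lies inside that span. For a next step computed alike expect the barrier at ωB97M-V/def2-TZVP within 1.1 kcal/mol of its barrier at M06-2X/def2-TZVP plus the class's median: of the steps counted, eight of ten or more bear that out. If nothing is added, this step's barrier at M06-2X/def2-TZVP is 1.2 kcal/mol off the one at ωB97M-V/def2-TZVP; the sum with the median, 63.2 kcal/mol, is 0.4 kcal/mol off, within the allowance. This step is itself among the 98 steps counted.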